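`C[C:1](C)=[S+:7][O-:5].COc1cccc([C:2]#[CH:9])c1`

Five atoms make up the ring in which the bonds change: C1, S7 and O5 on one partner, C2 and C9 on the other. Drawn with labels, the reaction is `C[C:1](C)=[S+:7][O-:5].COc1cccc([C:2]#[CH:9])c1>>COc1cccc([C:2]2=[CH:9][O:5][S:7][C:1]2(C)C)c1`. In `C[C:1](C)=[S+:7][O-:5]`, C1 carries two methyl groups and a double bond to S7, and S7 is joined to O5, with a formal positive charge on S7 and a formal negative charge on O5. In `[CH:9]#[C:2]c1cccc(OC)c1`, the triple bond C2-C9 ends in a hydrogen on C9, and C2 carries the benzene ring, on which the methoxy group stands meta to the alkyne. As drawn, from left to right, this step is a 1,3-dipolar cycloaddition of a sulfine (a thiocarbonyl oxide) to an alkyne.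

The drawn product is `COc1cccc([C:2]2=[CH:9][O:5][S:7][C:1]2(C)C)c1`. Going round its ring one meets C1, C2, C9, O5 and S7. C1 keeps both methyl groups, C2 keeps the benzene ring, C9 keeps its hydrogen, and the drawn product carries no formal charges. Two bonds form, C1-C2 and O5-C9. C1-S7 drops to a single bond. C2-C9 is drawn as a double bond in the product, and S7-O5 is drawn as a single bond on both sides.

From here on, energies are given in electronic energy at B3LYP-D3(BJ)/def2-SVP in the gas phase, unless something else is named, and a barrier is counted from the complex of the two partners. Likewise, charges are IAO charges and bond orders are Wiberg bond orders in the IAO basis.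

With the labels in hand, what separates C1 from C2 and O5 from C9 at a point on the reactant side of the transition state, and what is the energy there? 24% into the stretch of the path in which the bonds change, the electronic energy at B3LYP-D3(BJ)/def2-SVP in the gas phase stands at 19.0 kcal/mol above the complex of the two partners; C1-C2 is 2.60 Å long (bond order 0.13), O5-C9 is 2.08 Å long (0.24).

Where along the path does the transition state lie? The transition state lies at 37% of the stretch of the path in which the bonds change, and judged by how far the bond changes have come, the transition state is early.

How high does that transition state stand? The calculation gives a barrier of 21.7 kcal/mol in electronic energy above the complex of the two partners at B3LYP-D3(BJ)/def2-SVP in the gas phase. Beside it stands a barrier of 30.3 kcal/mol in electronic energy above the complex of the two partners at ωB97M-V/def2-TZVP//B3LYP-D3(BJ)/def2-SVP in the gas phase. The path runs in one stage.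

Beyond the transition state, the atoms to watch are again C1 and C2, O5 and C9. What lengths and bond orders do the two new bonds have at a point on the product side, and what is the energy there? 77% into the stretch of the path in which the bonds change, the electronic energy at B3LYP-D3(BJ)/def2-SVP in the gas phase stands at 10.6 kcal/mol below the complex of the two partners; C1-C2 is 1.99 Å long (bond order 0.74), O5-C9 is 1.42 Å long (1.00).

At 77% of that stretch the path is not yet at its end: the energy there lies 36.2 kcal/mol above the minimum at the product end of the path. The step has a reaction energy in electronic energy between the minima at the two ends of the path at B3LYP-D3(BJ)/def2-SVP in the gas phase that comes to -46.8 kcal/mol. Oxidised sulfur needs a larger basis than def2-SVP. With the geometries unchanged, a better level, ωB97M-V/def2-TZVP, gives this step a reaction energy of -38.4 kcal/mol.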